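The trifluoromethyl member: `CC(=O)[N-:2]/[N+:7](C)=[N:9]/C(F)(F)F.FC(F)[C:5]#[CH:6]>>CC(=O)[N:2]1[N:7](C)[N:9](C(F)(F)F)[C:5](C(F)F)=[CH:6]1`

The difluoromethyl member: `CC(=O)[N-:2]/[N+:7](C)=[N:9]/C(F)F.FC(F)[C:5]#[CH:6]>>CC(=O)[N:2]1[N:7](C)[N:9](C(F)F)[C:5](C(F)F)=[CH:6]1`

Read from left to right, both reactions drawn here are of one class: each is a 1,3-dipolar cycloaddition of an azimine to an alkyne.

Same in both: the alkyne, with a hydrogen on C6 and a difluoromethyl group on C5, and the chain of three nitrogens N2, N7 and N9 in the azimine. N2 carries an acetyl group and the formal negative charge. N7, the middle atom, carries a methyl group and the formal positive charge, and it is double-bonded to N9.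

Two bonds form in each reaction: N9-C5 and N2-C6. The two ends of the nitrogen chain add across the two alkyne carbons. No bond breaks outright as drawn: N9-N7 drops to a single bond, and C5-C6 drops from a triple to a double bond. Neither formal charge remains in the products.

The one changed group sits on N9. The trifluoromethyl member has a trifluoromethyl group there and the difluoromethyl member a difluoromethyl group, a difference of one fluorine and one hydrogen on the carbon attached to N9. That places the group directly on a reacting atom, one end of the new bond N9-C5.

Each product is a ring of five atoms: N2, N7, N9, C5 and C6, with three nitrogens in a row and a double bond between C5 and C6. The acetyl group stays on N2, the methyl group on N7, and the hydrogen on C6.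

The barriers are given in electronic energy, all of them at B3LYP-D3(BJ)/def2-SVP; both members' barriers are counted from the separated molecules; gaps of 1.0 kcal/mol or less are left uncalled; both media use one set of geometries, optimised in the gas phase.

The barriers in the gas phase are 4.7 kcal/mol for the trifluoromethyl member and 3.7 kcal/mol for the difluoromethyl member; at 1.0 kcal/mol apart the two are too close to call.

The trifluoromethyl member comes to a barrier of 7.2 kcal/mol in a conductor-like polarizable continuum model of acetonitrile, the difluoromethyl member to one of 5.9 kcal/mol: the difluoromethyl member has the lower barrier, by 1.3 kcal/mol.

From the gas phase to the conductor-like model of acetonitrile the trifluoromethyl member's barrier moves by +2.5 kcal/mol and the difluoromethyl member's by +2.2 kcal/mol; taken as the difluoromethyl member's barrier less the trifluoromethyl member's, the gap is -1.0 kcal/mol in the gas phase and -1.3 kcal/mol in the conductor-like model of acetonitrile, a move of 0.3 kcal/mol.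

Among 354 counted pairs that 297 reactions of the class form, the sizes of the moves have these medians: 3.7 kcal/mol for a barrier, 1.1 kcal/mol for a gap; for eight of ten gaps the move is 2.1 kcal/mol or less; 213 of the pairs have a gap that is called in the gas phase: in the conductor-like model of acetonitrile the order is kept in 173 of these, turned round in 2 and too close to call in 38; this pair is among those counted.

With a further pair of the class in view, take the gap in the gas phase as the estimate of the gap in the conductor-like model of acetonitrile, usually to within 2.1 kcal/mol; a barrier by itself moves by 3.7 kcal/mol in the median, at least twice as far as a gap (1.1 kcal/mol); how true the continuum model is lies outside these numbers.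

For this pair the gap's move is 0.3 kcal/mol: within the 2.1 kcal/mol that covers eight cases of ten; in the gas phase the two are too close to call; in the conductor-like model of acetonitrile the difluoromethyl member has the lower barrier.

How often such an estimate holds was counted on some computed cases of the class; for further cases it may hold less often.

With the geometries unchanged, a better level, ωB97M-V/def2-TZVP, gives gas-phase barriers of 11.9 kcal/mol for the trifluoromethyl member and 11.0 kcal/mol for the difluoromethyl member.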